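Question: which bonds are made and broken in `COCC1CC[C:4](=[O+:8][O-:7])[CH2:6]C1>>COC[C@H]1CC[C:4]([O:8][OH:7])=[CH:6]C1`, and what does each reacting atom bear on either side of the arrow?

H6-O7 has to be made and H6-C6 has to be broken. As drawn, from left to right, this step is a 1,4-shift of a hydrogen from the syn alkyl group of a carbonyl oxide to its end oxygen.

The reactant is a carbonyl oxide built on a six-membered carbon ring. C4 is a ring carbon doubly bonded to O8. O8 carries the formal positive charge and a single bond to O7, the end oxygen, which carries the formal negative charge. C6 is the ring methylene next to C4, and it holds H6 and one further hydrogen. The ring carbon opposite C4 bears a methoxymethyl group.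

In the same step, C6-C4 rises to a double bond and C4-O8 drops to a single bond. The product is a ring alkene with a hydroperoxy group on C4: C6 now bears one hydrogen, O7 bears the former H6, and both oxygens are formally neutral.

The two barriers told here count from the reactant at its lowest located minimum; in this class one molecule passes through the saddle point; all at B3LYP-D3(BJ)/def2-SVP in the gas phase, the geometries and harmonic frequencies too. Vibrations keep half a quantum each even at absolute zero: the zero-point energy; its change on the way to the saddle point goes into the barrier. -2.7 kcal/mol: that is the correction of this step, whose barrier is 15.2 kcal/mol in electronic energy and 12.5 kcal/mol with zero-point energy. The median of the corrections over 63 counted steps of this class is -2.7 kcal/mol; between -3.1 kcal/mol and -2.4 kcal/mol lie four of five; the step told here lies inside that range. The class's lesson for a further step: electronic barrier less 2.7 kcal/mol for the barrier with zero-point energy; a margin of 0.4 kcal/mol covered at least four in five counted steps. Here: 12.5 kcal/mol with the median correction, 12.5 kcal/mol by the calculation: 0.0 kcal/mol apart, inside the margin.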